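What does one methyl group on the amine nitrogen do to a fragmentation in which that nitrogen takes no direct part? The two cases are the amino member, `[N:6]#[C:3][C@@H:2](N)[CH2:8][OH:9]`, and the methylamino member, `CN[C@H:2]([C:3]#[N:6])[CH2:8][OH:9]`. Both carry a cyano group, a hydroxymethyl group and the nitrogen substituent on C2, and both react along the same drawn scheme, given here for the amino member: `N[C@H:2]([C:3]#[N:6])[CH2:8][OH:9]>>[O:9]=[CH2:8].N[CH:2]=[C:3]=[NH:6]`. The hydroxyl hydrogen H9 passes from O9 to the nitrile nitrogen N6. In bond terms, N6-H9 forms, O9-H9 breaks and C2-C8 breaks. Formaldehyde departs, and the remainder keeps the amine on C2. The reacting atoms form a ring of six atoms at the transition state.

The varied group is attached to C2, an atom that gives up a bond in the step. The methyl group itself stands one atom further out, on the amine nitrogen, which is outside the ring of reacting atoms. Three questions are open. How high is the barrier in each member? How far has each of the three bonds come at the saddle point? Where does the step end in energy?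

For the energies, the level is ωB97M-V/def2-TZVP//B3LYP-D3(BJ)/def2-SVP in the gas phase and the energies are given in electronic energy, unless something else is named; a barrier is counted from the minimum at the reactant end of the path. At this level of theory, the barrier for the amino member, 53.5 kcal/mol, and that for the methylamino member, 53.7 kcal/mol, are about the same. Put as a difference, the barrier of the methylamino member and that of the amino member lie 0.2 kcal/mol apart, which counts as about the same.

The transition states come next, and a convention is needed: by bond order is meant the Wiberg bond order in the IAO basis, at B3LYP-D3(BJ)/def2-SVP. C2-C8 is the bond that touches the substituted carbon, and it is the natural place to start. The calculation gives for it that C2-C8 has made 67% of its change in bond order at the transition state of the amino member, and that C2-C8 has made 66% of its change in bond order at the transition state of the methylamino member. The hydrogen transfer takes place at the opposite side of the ring. For the amino member, the calculation finds that at the transition state of the amino member, O9-H9 and N6-H9 are about equally far along, and that C2-C8 and O9-H9 are about equally far along at the transition state of the amino member. For the methylamino member, it finds that O9-H9 and N6-H9 are about equally far along at the transition state of the methylamino member. The distances at the saddle point of the amino member are N6-H9 at 1.19 Å and O9-H9 at 1.32 Å and C2-C8 at 2.22 Å at the transition state of the amino member. Setting the two saddle points side by side, this level of theory finds that the two members are about the same in the N6-H9 distance, the O9-H9 distance, the C2-C8 distance, the share of its change in bond order that N6-H9 has made, the share of its change in bond order that O9-H9 has made and the share of its change in bond order that C2-C8 has made, all at the transition state. On the position along the path, the calculation gives that the transition state is late in both members.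

The remaining question concerns the end of the step, with formaldehyde and the nitrogen-bearing fragment as the product minimum. At this level of theory, the reaction energy in electronic energy between the minima at the two ends of the path at ωB97M-V/def2-TZVP//B3LYP-D3(BJ)/def2-SVP in the gas phase for the amino member, 42.5 kcal/mol, and that for the methylamino member, 43.0 kcal/mol, are about the same.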